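Let us start with what is drawn. Our open chain is `[H]/[N:3]=[C:6](O)\[C:2](N)=[CH:4]\O`. N3 carries one hydrogen and is doubly bonded to C6. C6 bears a hydroxyl group and is singly bonded to C2. C2 bears an amino group and is doubly bonded to C4, and C4 carries a hydrogen and a second hydroxyl group. The chain has four reacting atoms, with N3 at one end and C4 at the other. The ring we are heading for is `N[C:2]1=[C:6](O)[NH:3][CH:4]1O`.

Which bonds must change? C4-N3 forms, and that closes a ring of four atoms. C2-C4 drops to a single bond. C6-C2 rises to a double bond. C6-N3 drops to a single bond. No hydrogen changes its place, so N3 keeps its hydrogen and every substituent stays on its own atom.

Now we write up what one would expect from the structures alone. The forecaster reasoned that this is a single chemical event with no proton transfer beside it, so the path should run smoothly through one transition state. The forecaster argued that the small ring would be costly and that the open chain would give up its extended conjugation. It reasoned that the three substituents would stabilise the open chain and should help the ring only in part. The product was therefore expected to stand above the reactant, and the climb was expected to be costly. The forecaster held that the ends of the chain would have to twist before bonding could begin. From all this it inferred that the transition state should look like the ring.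

Before we walk the path we fix our conventions: the level is B3LYP-D3(BJ)/def2-SVP in the gas phase and the energies are given in electronic energy, unless something else is named; a barrier is counted from the minimum at the reactant end of the path. For the bonds, the charges are IAO charges and the bond orders are of Wiberg's kind, in the IAO basis.

How far has the new bond come in the middle of the stretch? We look across the ring from C4 to N3: 51% into the stretch of the path in which the bonds change, the electronic energy at B3LYP-D3(BJ)/def2-SVP in the gas phase stands at 48.9 kcal/mol above the minimum at the reactant end of the path; C4-N3 is 2.13 Å long (bond order 0.48).

How high is the top? The calculation gives a barrier of 49.1 kcal/mol in electronic energy above the minimum at the reactant end of the path at B3LYP-D3(BJ)/def2-SVP in the gas phase. Beside it we write the second level, where the calculation gives a barrier of 49.3 kcal/mol in electronic energy above the minimum at the reactant end of the path at ωB97M-V/def2-TZVP//B3LYP-D3(BJ)/def2-SVP in the gas phase. On the height, the blind forecast of 42.0 kcal/mol for the barrier in electronic energy above the minimum at the reactant end of the path at B3LYP-D3(BJ)/def2-SVP in the gas phase came out 7.1 kcal/mol too low.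

Where on the path does that top lie? On its position, the blind forecast that the transition state would be late does not hold: judged by how far the bond changes have come, the transition state is central.

Next we go to the product end and look at the same contact again, now as a bond of the ring: 98% into the stretch of the path in which the bonds change, the electronic energy at B3LYP-D3(BJ)/def2-SVP in the gas phase stands at 35.4 kcal/mol above the minimum at the reactant end of the path; C4-N3 is 1.62 Å long (bond order 0.86).

One question is still open on our board: how do the four bond changes share the path? On that, the blind forecast that the path would run in one stage holds: along the path the bonds change in one stage.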